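`C/[CH:8]=[CH:3]/[CH:4]=[CH:7]/CO.FC(F)(F)[CH:5]=[O:6]>>C[C@@H:8]1[CH:3]=[CH:4][C@H:7](CO)[O:6][C@H:5]1C(F)(F)F`

`C/[CH:8]=[CH:3]/[CH:4]=[CH:7]/CO.C[CH:5]=[O:6]>>C[C@H:8]1[CH:3]=[CH:4][C@@H:7](CO)[O:6][C@@H:5]1C`

Read from left to right, both reactions drawn here are of one class: each is a hetero-Diels-Alder reaction of a diene with a heterodienophile.

The diene is the same in the trifluoromethyl member and the methyl member: an open chain of six carbons with double bonds at C8-C3 and C4-C7, joined through the single bond C3-C4. A methyl group sits on C8 and a hydroxymethyl group on C7. The partner in each reaction is an aldehyde, and its carbon-oxygen double bond, C5-O6, is the part that reacts. In both members, C8-C5 forms and C7-O6 forms. The reacting atoms make a ring of six atoms at the transition state, which is exo for each member. No bond breaks outright. C5-O6 drops to a single bond, C8-C3 drops to a single bond, C4-C7 drops to a single bond, and C3-C4 rises to a double bond. The one change is the group on C5: a trifluoromethyl group in the trifluoromethyl member, a methyl group in the methyl member. C5 gains a bond, so the changed group sits directly on a reacting atom. Each product is a six-membered ring of five carbons and one oxygen, with O6 between C5 and C7 and a double bond between C3 and C4. The ring carries the methyl group on C8, the hydroxymethyl group on C7, and the group from the aldehyde on C5.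

Which barrier is the lower is said only for gaps over 1.0 kcal/mol; a barrier means, for both members, the height above the separated molecules; the geometries come from B3LYP-D3(BJ)/def2-SVP for both kinds of energy, the harmonic frequencies from the same level; the level B3LYP-D3(BJ)/def2-SVP and the gas phase apply to every barrier here; 298.15 K and 1 atm, ideal gas, are the conditions of the free energies; two freely moving molecules have become one body at the saddle point, which trades translation and rotation for vibration, and the free energy counts this trade where the electronic energy does not.

The barriers in electronic energy are 7.3 kcal/mol for the trifluoromethyl member and 17.5 kcal/mol for the methyl member; the gap is 10.2 kcal/mol, and the lower barrier is the trifluoromethyl member's.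

For the trifluoromethyl member the barrier in free energy is 23.9 kcal/mol, for the methyl member it is 33.9 kcal/mol; the trifluoromethyl member's is the lower by 10.0 kcal/mol.

Between electronic energy and free energy the two barriers move by +16.6 kcal/mol (the trifluoromethyl member) and +16.4 kcal/mol (the methyl member); the methyl member's barrier less the trifluoromethyl member's makes a gap of +10.2 kcal/mol before the change and of +10.0 kcal/mol after, a move of 0.2 kcal/mol.

For the 509 pairs counted in this class, which 516 reactions make up, 15.2 kcal/mol is the median size of a barrier's move and 0.4 kcal/mol that of a gap's; eight of ten gaps move by 0.7 kcal/mol or less; where the gap is called in electronic energy, in 357 pairs, the order holds in free energy in 325, turns in none and is too close to call in 32; this pair is one of those counted.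

For a further pair of this class, what the gap is in electronic energy serves as the estimate in free energy, and eight of ten stay within 0.7 kcal/mol of that; against a gap's 0.4 kcal/mol, a barrier's own median move is 15.2 kcal/mol: twice as much or more; these numbers are on the change of the kind of energy alone, not on how true the harmonic treatment is.

With 0.2 kcal/mol, the move of this pair's gap lies within the allowance of 0.7 kcal/mol; the order of the two holds, with the trifluoromethyl member the lower in electronic energy as in free energy.

How often such an estimate holds was counted on some computed cases of the class; for further cases it may hold less often.

With the geometries unchanged, a better level, ωB97M-V/def2-TZVP, gives electronic barriers of 15.2 kcal/mol for the trifluoromethyl member and 23.5 kcal/mol for the methyl member.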